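`C/[N:9]=[N+:1](\C)[N-:4]C.C[Se][CH:7]=[CH2:8]>>C[Se][C@H:7]1[N:4](C)[N:1](C)[N:9](C)[CH2:8]1`

`C/[N:9]=[N+:1](\C)[N-:4]C.N#CC[CH:7]=[CH2:8]>>C[N:9]1[N:1](C)[N:4](C)[C@@H:7](CC#N)[CH2:8]1`

Taken from left to right as drawn, the one reaction is a 1,3-dipolar cycloaddition of an azimine to an alkene and so is the other.

One group is all that separates the two drawings: the methylseleno member has a methylseleno group on C7 where the cyanomethyl member has a cyanomethyl group. On the left-hand side of each reaction stand two molecules. One is the same azimine in both, a chain of three nitrogens, N9, N1 and N4, each with a methyl group, drawn with a double bond N9-N1, a positive charge on N1 and a negative charge on N4. The other is the alkene, with C7 double-bonded to the end carbon C8. On the right-hand side stands one molecule, a five-membered ring of N9, N1, N4, C7 and C8. Two bonds form, N9-C8 and N4-C7. N9-N1 drops to a single bond, and so does C8-C7. The drawn charges on N1 and N4 are gone. The changed group sits directly on C7, an atom whose bonds change, on both sides of the arrow: on the left on an alkene carbon, on the right on a ring carbon bonded to N4 and C8. In the methylseleno member selenium is the atom attached to C7, with its methyl group beyond it; in the cyanomethyl member a methylene carbon is attached to C7, with the cyano group beyond it.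

The reaction energies compared come from the single level B3LYP-D3(BJ)/def2-SVP, for the gas phase; two reaction energies within 1.0 kcal/mol of each other are too close to call; otherwise the more negative one is named as the lower; both reaction energies are defined alike: the difference between the separate, relaxed molecules of the two sides, with the left-hand side subtracted; structures are not part of the comparison: reactants and products are those of B3LYP-D3(BJ)/def2-SVP, and so are the harmonic frequencies; free energy is meant at 298.15 K, with each molecule as an ideal gas at 1 atm; both reactions join two molecules into one; the entropy lost with the free motion of two molecules enters only the free energy, with a plus sign.

The reaction energies in electronic energy are -32.2 kcal/mol (the methylseleno member) and -34.4 kcal/mol (the cyanomethyl member), so that the cyanomethyl member lies 2.2 kcal/mol lower.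

The methylseleno member has a reaction energy of -14.9 kcal/mol in free energy, the cyanomethyl member one of -16.6 kcal/mol; the cyanomethyl member's reaction energy is the lower of the two, by 1.7 kcal/mol.

On paper, the cyanomethyl member's reaction forwards and the methylseleno member's backwards add up to an exchange, whose energy is the cyanomethyl member's reaction energy less the methylseleno member's.

From electronic energy to free energy, +17.3 kcal/mol is the shift of the methylseleno member's reaction energy and +17.8 kcal/mol that of the cyanomethyl member's; the difference between the two changes by 0.5 kcal/mol, from -2.2 kcal/mol to -1.7 kcal/mol.

For 289 pairs from 214 reactions of the class, a reaction energy shifts by 19.2 kcal/mol in the median, a difference by 0.6 kcal/mol (sizes only); eight in ten differences change by 1.0 kcal/mol at most; ranking is possible in electronic energy for 224 pairs: in free energy the ranking comes out the same in 208, opposite in none, too close to call in 16; this pair is part of that count.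

If the pair is a new one of this class, the difference in electronic energy is kept as the estimate in free energy, with 1.0 kcal/mol either way covering eight cases out of ten; in 208 of the 224 ranked pairs the lower member stays the same; single reaction energies are shifted at least twice as much, 19.2 kcal/mol against 0.6 kcal/mol in the median; what is measured is the change of the kind of energy, not the error of the harmonic treatment.

In this pair the difference changes by 0.5 kcal/mol, within the rule's 1.0 kcal/mol; and the cyanomethyl member keeps the lower reaction energy from electronic energy to free energy.

How often such an estimate holds was counted on some computed cases of the class; for further cases it may hold less often.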